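Begin with the drawn structures. One reactant is `C[C:5](N)=[O:4]`: its carbon C5 carries a methyl group and an amino group and is double-bonded to O4. The other reactant is `C[CH:8](O)O`: its carbon C8 carries a methyl group, two hydroxyl groups and the hydrogen H8. The product is one molecule, `C[C:5](N)([OH:4])[C:8](C)(O)O`, in which the two carbons are joined and O4 has become a hydroxyl oxygen.

Setting the two sides next to each other gives the list of changes. C8-C5 forms. H8-O4 forms. C8-H8 breaks. C5-O4 drops to a single bond. The four reacting atoms C8, H8, O4 and C5 make a ring of four atoms at the transition state, so the hydrogen has to sit between a carbon and an oxygen whose own partners are closing on each other.

What would one make of this from the structures alone? The forecaster reasoned that two influences pull in opposite directions. It thought that the two hydroxyl groups on C8 push electron density into the bond to H8 and should make that hydrogen easier to release. The forecaster argued that the carbonyl group should be a poor acceptor because the nitrogen lone pair is shared into it. It also expected the oxygen to be only weakly ready to take a hydrogen, and it expected poor overlap for a hydrogen held in a ring of four. The forecaster concluded that the barrier should be high, with the help from the hydroxyl groups only taking the edge off. For the geometry, the forecaster pictured the hydrogen between its two heavy neighbours, with the old bond to carbon stretched and the new bond to oxygen still longer than in the product. It reasoned that the heavy atoms would have to close up before the hydrogen could rest on oxygen, so the loss of the bond to carbon should be further along than the gain of the bond to oxygen.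

Now the saddle point itself. The calculated geometry shows lengths of 2.47 Å for C8-C5 and 1.08 Å for H8-O4 and 1.74 Å for C8-H8 at the transition state. On the new bond to oxygen: the forecast of 1.28 Å for H8-O4 came out 0.20 Å too long. On the breaking bond to carbon: the forecast of 1.38 Å for C8-H8 came out 0.36 Å too short.

Distances alone do not say how far each bond has changed, and for that one turns to bond orders; bond orders are Wiberg bond orders in the IAO basis and charges are IAO charges, at B3LYP-D3(BJ)/def2-SVP on the data set's geometries. On the two bonds to hydrogen: C8-H8 has made 76% of its change in bond order at the transition state, and H8-O4 has made 65% of its change in bond order. On how these two compare: the blind forecast that C8-H8 would be further along than H8-O4 at the transition state has the numbers leaning in its favour: they put C8-H8 ahead, though not by enough on every measure for a firm call. The carbon-carbon bond is a different matter: C8-C5 has made 17% of its change in bond order at the transition state. Against the hydrogen's new bond, at the transition state, H8-O4 is further along than C8-C5, and at the transition state, C8-H8 is further along than C8-C5. For the carbonyl bond the calculation gives a bond order of 1.12 for C5-O4 at the transition state. Over the whole set, on average the three forming and breaking bonds stand at 53% of their change in bond order, and the saddle point is central.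

How is the charge spread over the ring of four? The calculation puts 0.33 e on H8 at the transition state and -0.55 e on O4. The two carbons carry 0.05 e on C8 and 0.50 e on C5.

That leaves the energies, and a word on conventions comes first: unless something else is named, an energy here is an electronic energy at B3LYP-D3/TZVP in the gas phase, and a barrier is counted from the separate reactants, each as the data set optimised it on its own. The RGD1 data set reports no path followed from this saddle point at a DFT level; it assigned the saddle point to this reaction with a trained classifier; the energies, at B3LYP-D3/TZVP, are the set's own, and the bond orders and charges are ours, at B3LYP-D3(BJ)/def2-SVP on the set's geometries. How high is the climb? The calculation gives a barrier of 72.3 kcal/mol in electronic energy at B3LYP-D3/TZVP in the gas phase (above the separate reactants, each as the data set optimised it on its own). On the barrier: the blind forecast of 52.0 kcal/mol for the barrier in electronic energy at B3LYP-D3/TZVP in the gas phase (above the separate reactants, each as the data set optimised it on its own) came out 20.3 kcal/mol too low. For the two sides set against each other, the calculation gives a reaction energy in electronic energy at B3LYP-D3/TZVP in the gas phase (between the molecules of the two sides, each as the data set optimised it on its own) that comes to 0.1 kcal/mol. For the way back, the calculation gives a 72.2 kcal/mol reverse barrier in electronic energy at B3LYP-D3/TZVP in the gas phase (above the product as the data set optimised it on its own).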